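`COC(=O)C[C:8]1=[CH:5][C@:6](C)([C:2](=O)OC)[CH:3]=[CH:4]1>>COC(=O)C[C:8]1=[CH:4][CH:3]=[C:6](C)[C@H:5]1[C:2](=O)OC`

`CO[C:2](=O)[C@@:6]1(C)[CH:3]=[CH:4][C:8](c2cc(F)cc(F)c2)=[CH:5]1>>CO[C:2](=O)[C@H:5]1[C:6](C)=[CH:3][CH:4]=[C:8]1c1cc(F)cc(F)c1`

Each of the two reactions drawn here, read from left to right, is a [1,5]-sigmatropic shift of an acyl group around a cyclopentadiene ring.

What stays the same in both reactions is the core: a cyclopentadiene ring of five carbon atoms that carries a methyl group and a methoxycarbonyl group on one and the same ring carbon. In the (methoxycarbonyl)methyl member and in the 3,5-difluorophenyl member alike, that ring carbon is C6, the one saturated atom of the ring, and C2 is the carbonyl carbon of its methoxycarbonyl group. From C6 the ring runs to C3 and C4, which are joined by a double bond, and on to C8; C8 is joined by another double bond to C5, and C5 is bonded to C6. The change of bonds is common to the two members. The new bond C2-C5 forms and C2-C6 breaks. The methoxycarbonyl group ends on C5 and the methyl group stays on C6. In the same step C5-C8 and C4-C3 each drop to a single bond, while C6-C3 and C8-C4 each rise to a double bond. The one group that is changed sits on C8: a (methoxycarbonyl)methyl group, joined through its methylene carbon, in the one member, and a 3,5-difluorophenyl group, joined through a ring carbon, in the other. C8 is neither of the two atoms, C5 and C6, that gain or lose a bond to C2; it stands next to C5. Each product is again a cyclopentadiene, with C5 as its saturated ring atom, bearing a hydrogen and the methoxycarbonyl group, and with the varied group on C8.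

Every barrier below is an electronic energy in the gas phase; one set of geometries, from B3LYP-D3(BJ)/def2-SVP, serves both levels; no lower barrier is named where the two lie within 1.0 kcal/mol; a barrier means, for both members, the height above the reactant at its lowest located minimum.

The (methoxycarbonyl)methyl member's barrier stands at 25.4 kcal/mol and the 3,5-difluorophenyl member's at 26.5 kcal/mol at B3LYP-D3(BJ)/def2-SVP; the (methoxycarbonyl)methyl member's is the lower by 1.1 kcal/mol.

At ωB97M-V/def2-TZVP the calculation gives 28.4 kcal/mol for the (methoxycarbonyl)methyl member and 29.4 kcal/mol for the 3,5-difluorophenyl member; the gap, 1.0 kcal/mol, is too close to call.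

With the change of level the (methoxycarbonyl)methyl member's barrier moves by +3.0 kcal/mol and the 3,5-difluorophenyl member's by +2.9 kcal/mol; with its sign, as the 3,5-difluorophenyl member's barrier less the (methoxycarbonyl)methyl member's, the gap reads +1.1 kcal/mol and then +1.0 kcal/mol: a move of 0.1 kcal/mol.

Over 119 counted pairs, made of 98 reactions of this class, barriers move by 1.3 kcal/mol in the median, gaps by 0.4 kcal/mol, each taken without its sign; in eight of ten pairs the gap moves by 0.8 kcal/mol at most; where the gap is called at B3LYP-D3(BJ)/def2-SVP, in 33 pairs, the order holds at ωB97M-V/def2-TZVP in 23, turns in none and is too close to call in 10; this pair is one of those counted.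

When a further pair of the class is taken up, the estimate of the gap at ωB97M-V/def2-TZVP is the gap at B3LYP-D3(BJ)/def2-SVP, to within 0.8 kcal/mol in eight cases of ten; against a gap's 0.4 kcal/mol, a barrier's own median move is 1.3 kcal/mol: twice as much or more; these numbers are on the change of level alone, not on how true either level is.

Here the gap moves by 0.1 kcal/mol, which is within the allowance of 0.8 kcal/mol; and the order that is called at B3LYP-D3(BJ)/def2-SVP cannot be called at ωB97M-V/def2-TZVP.

How often such an estimate holds was counted on some computed cases of the class; for further cases it may hold less often.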